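Student: In this rearrangement, is it the sulfur atom between the allyl group and the styrene-type carbon whose charge changes most on the way to the transition state?

Tutor: Here is the reaction as drawn.

`c1ccc([C:2]([S:3][CH2:5][CH:7]=[CH2:4])=[CH2:1])cc1>>c1ccc([C:2](=[S:3])[CH2:1][CH2:4][CH:7]=[CH2:5])cc1`

The starting molecule is an allyl vinyl sulfide with a phenyl ring on the vinyl carbon that holds sulfur. The product is a phenyl thioketone with a butenyl chain. One bond forms, C1-C4, and one bond breaks, S3-C5. The reacting atoms make a ring of six at the transition state, in a boat shape.

In e, and in the order reactant end of the path, transition state, product end, the labelled atoms bear these IAO charges, at B3LYP-D3(BJ)/def2-SVP: C1 -0.33, -0.26, -0.25; C2 -0.09, -0.09, -0.03; S3 0.15, -0.07, -0.09; C5 -0.32, -0.25, -0.29; C7 -0.12, -0.13, -0.12; C4 -0.29, -0.24, -0.23.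

S3 is the sulfur you asked about, bonded to the allylic methylene group on one side and to the phenyl-bearing vinyl carbon on the other, and the largest shift toward negative charge among the labelled atoms on the way to the transition state is S3's: 0.22 e.

Most of the shift in charge on the labelled atoms is done by the transition state.

The Wiberg bond orders (IAO basis, at B3LYP-D3(BJ)/def2-SVP) of the bonds that change, again at the reactant end of the path, the transition state and the product end: C1-C4 0.00, 0.40, 0.97; S3-C5 0.98, 0.42, 0.00; C2-S3 1.05, 1.36, 1.77; C5-C7 1.04, 1.47, 1.97; C1-C2 1.84, 1.45, 1.02; C7-C4 1.95, 1.45, 1.03.

S3-C5 joins the sulfur to the allylic methylene carbon, while C1-C4 links the two terminal methylene carbons of the vinyl and allyl groups; among the bonds that form or break the one furthest along at the transition state is S3-C5, which breaks, at 57% of its change in bond order; the one least far along is C1-C4, which forms, at 40%.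

Two of the changing bonds end at S3, the one to the allyl group and the one to the carbon next to the phenyl ring.

Reactant end of the path, transition state, product end: in that order, the sum of the Wiberg orders of the changing bonds that end at one atom: S3 (S3-C5 and C2-S3): 2.03, 1.78, 1.77, the transition state's neither the lowest nor the highest of the three by as much as 0.10.

For the climb from the allyl vinyl sulfide to the boat-shaped ring of six atoms, the calculation gives a barrier of 31.9 kcal/mol in electronic energy above the reactant at its lowest located minimum at ωB97M-V/def2-TZVP//B3LYP-D3(BJ)/def2-SVP in the gas phase.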